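A: What does it cost to swing the end of this azide onto the ring nitrogen beside it? The step as drawn: `Cc1cc(C(=O)C(F)(F)F)c[n:9][c:1]1[N:5]=[N+:4]=[N-:8]>>Cc1cc(C(=O)C(F)(F)F)c[n:9]2[c:1]1[n:5][n:4][n:8]2`

B: Read the drawing with me. What has to change?

A: One bond forms, N9-N8. N9 is the ring nitrogen and is bonded to C1, which carries the azide chain through N5. N4 is the middle nitrogen of that chain, with a formal plus charge, and N8 is its end, with a formal minus charge. The product has a five-membered ring fused to the six-membered one.

A: As drawn, from left to right, this step is an azide-tetrazole ring closure.

B: What sits close to the reacting atoms?

A: A methyl group stands on the ring carbon next to C1. The trifluoroacetyl group stands further round the ring, with one ring carbon between its own carbon and N9.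

B: Then the open questions are these. How close do N9 and N8 have to come at the saddle point? What happens meanwhile to the bonds of the chain? Where on the path does the saddle point lie? And what is the height of the climb?

A: Start with the distance. The optimised saddle structure has an N9-N8 distance of 1.98 Å at the transition state, set against an N9-N8 distance of 1.36 Å at the product end of the path. For the bonding, the charges are IAO charges and the bond orders are of Wiberg's kind, in the IAO basis.

B: How far has N9-N8 come by then, and how do C1-N5 and N4-N8 stand?

A: N9-N8 has made 37% of its change in bond order at the transition state. The saddle structure has an N9-N8 bond order of 0.45, a C1-N5 bond order of 1.22 and an N4-N8 bond order of 2.12.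

B: Where does that place it between the two ends?

A: The saddle point is early. The path runs in one stage.

B: Does N9 hand electrons to N8 on the way in? Compare each atom with itself.

A: N9 carries a charge of -0.31 e on N9 at the reactant end of the path and a charge of -0.17 e on N9 at the transition state. N8 carries a charge of -0.10 e on N8 at the reactant end of the path and a charge of -0.05 e on N8 at the transition state.

B: Now the price from the opening question, and the place where the step ends.

A: For the energies, here the level is B3LYP-D3(BJ)/def2-SVP in the gas phase, energies are told in electronic energy and a barrier is measured from the reactant at its lowest located minimum, save where something else is named. The climb to the saddle point comes out as a barrier of 20.3 kcal/mol above the reactant at its lowest located minimum, in electronic energy at B3LYP-D3(BJ)/def2-SVP in the gas phase. The closed ring ends the step with a reaction energy of 2.3 kcal/mol between the reactant and the product, each at its lowest located minimum, in electronic energy at B3LYP-D3(BJ)/def2-SVP in the gas phase. For steps of this kind the more reliable ωB97M-V/def2-TZVP puts the reaction energy about 6 kcal/mol lower than B3LYP-D3(BJ)/def2-SVP does, which would make it about -4 kcal/mol for this step. In electronic energy the step is therefore downhill, not uphill.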